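I start with what the forecaster could see: the structures, the bonds that change, the level and the medium. It could see no number of the calculation. So I put the step down as drawn: `C=CC[N+:7](=[CH2:6])[O-:5].CN(C)[C:8]#[C:1]C>>C=CC[N:7]1[CH2:6][C:1](C)=[C:8](N(C)C)[O:5]1`. The step drawn here, read from left to right, is a 1,3-dipolar cycloaddition of a nitrone to an alkyne. Partner A is `C=CC[N+:7](=[CH2:6])[O-:5]`, which bears O5, C6 and N7, and partner B is `C[C:1]#[C:8]N(C)C`, which bears C1 and C8.

I read the drawing. C6-C1 forms and O5-C8 forms. The new ring holds five atoms: N7, C6, C1, C8 and O5. C6-N7 drops to a single bond. The triple bond between C1 and C8 ends up double. C1 carries the methyl group, C8 the dimethylamino group, and N7 the allyl group. N7 bears the formal plus charge and O5 the formal minus charge.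

Now the forecaster's line of thought. The forecaster reasoned that the dimethylamino group on C8 should donate strongly into the triple bond. It reasoned that C1 would be highly nucleophilic. The forecaster judged C6 to be the electrophilic end of partner A. The forecaster expected C1 to attack C6, and O5 should then close onto C8. The forecaster pictured a transition state dominated by the C6-C1 contact. The forecaster expected C6-C1 to be the short contact at the saddle point, and O5-C8 should stay long because that bond would form largely past it. The forecaster reasoned that so strong a match of nucleophile and electrophile should keep the barrier low. The forecaster concluded that the transition state would be early because the oxygen end would show little progress.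

Now I turn to the calculation. It locates a saddle point with a single imaginary frequency of 390i cm-1. How many stages does the path have? The path has a single stage.

I take the carbon end. The optimised structure has a C6-C1 distance of 2.05 Å at the transition state. The forecast of 2.18 Å for C6-C1 proved 0.13 Å too long, which counts as a hit. Next comes the oxygen end, with an O5-C8 distance of 2.51 Å. The forecast of 2.75 Å for O5-C8 proved 0.24 Å too long. The finished ring has a C6-C1 distance of 1.51 Å at the product end of the path and an O5-C8 distance of 1.39 Å.

How far have the bonds come? I fix the terms. By bond order is meant the Wiberg bond order in the IAO basis, by charge the IAO charge, at B3LYP-D3(BJ)/def2-SVP. The saddle point carries a bond order of 0.41 for C6-C1 at the transition state and a bond order of 0.19 for O5-C8. The bonds of the old framework stand at a bond order of 1.36 for C6-N7, a bond order of 2.31 for C1-C8 and a bond order of 1.17 for N7-O5.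

I put the new bonds on a scale. C6-C1 has made 41% of its change in bond order. O5-C8 has made 19% of its change in bond order. The two forming bonds have made 30% of their change in bond order on average.

Now the motion across the saddle. Of the stretching of the two forming bonds in the imaginary mode, C6-C1 makes up 79%. The blind forecast that the transition state would be early holds: the saddle point is early.

Which way does charge go? Partner B has given up 0.14 e of charge at the transition state, and partner A has taken up 0.14 e of charge at the transition state. I check the frontier orbitals next. Partner B has the HOMO of partner B at -5.2 eV at B3LYP-D3(BJ)/def2-SVP. Partner A has the LUMO of partner A at -0.7 eV at B3LYP-D3(BJ)/def2-SVP. The gap from the HOMO of partner B to the LUMO of partner A at B3LYP-D3(BJ)/def2-SVP, 4.6 eV, is smaller than the gap from the HOMO of partner A to the LUMO of partner B at B3LYP-D3(BJ)/def2-SVP, 7.6 eV.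

That leaves the energies. Energies are given in electronic energy at ωB97M-V/def2-TZVP//B3LYP-D3(BJ)/def2-SVP in the gas phase and a barrier is counted from the complex of the two partners, unless something else is named. For the whole step the calculation has a -47.7 kcal/mol reaction energy in electronic energy between the minima at the two ends of the path at ωB97M-V/def2-TZVP//B3LYP-D3(BJ)/def2-SVP in the gas phase.

Does the medium move the barrier? At B3LYP-D3(BJ)/def2-SVP, in electronic energy, a conductor-like polarizable continuum model of toluene in place of the gas phase moves the barrier, counted from the complex of the two partners, by 0.2 kcal/mol: the two values count as about the same. At B3LYP-D3(BJ)/def2-SVP, in electronic energy, a conductor-like polarizable continuum model of acetonitrile in place of the gas phase moves the barrier, counted from the complex of the two partners, by 0.3 kcal/mol: the two values count as about the same.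

Now the barrier itself, level by level. On the geometries optimised at B3LYP-D3(BJ)/def2-SVP, the saddle point's and those of the minima on both sides, the barrier in electronic energy above the complex of the two partners in the gas phase comes to 15.9 kcal/mol at B3LYP-D3(BJ)/def2-SVP, 17.6 kcal/mol at M06-2X/6-31G(d), 15.2 kcal/mol at PBE0-D3(BJ)/def2-TZVP, 18.6 kcal/mol at ωB97X-D/6-311+G(d,p) and 18.2 kcal/mol at ωB97M-V/def2-TZVP. The blind forecast of 9.0 kcal/mol for the barrier in electronic energy above the complex of the two partners at ωB97M-V/def2-TZVP//B3LYP-D3(BJ)/def2-SVP in the gas phase proved 9.2 kcal/mol too low.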